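`CO[C@H:6]1[CH:8]=[C:1](C(=O)N(C)C)[C:2]1=O>>CO/[CH:6]=[CH:8]/[C:1](C(=O)N(C)C)=[C:2]=O`

`CO[C@H:6]1[CH:8]=[C:1](c2ncco2)[C:2]1=O>>CO/[CH:6]=[CH:8]/[C:1](c1ncco1)=[C:2]=O`

One class holds both reactions shown: taken from left to right as drawn, either one is an electrocyclic ring opening of a cyclobutenone to a vinylketene.

Single change between the two drawings: the group on C1, dimethylcarbamoyl in the dimethylcarbamoyl member, oxazol-2-yl in the oxazol-2-yl member. Note for later: in both members the left-hand side is a cyclobutenone, a four-membered ring of C1, C2, C6 and C8, with the ketone oxygen on C2 and the methoxy group on C6. The right-hand side is an open vinylketene, the chain C6, C8, C1, C2, with the ketene oxygen at the C2 end and the methoxy group at the C6 end. The bond changes are the same for both members, so I write them down once. C2-C6 breaks, and the ring is gone. C1-C8 drops to a single bond. C8-C6 rises to a double bond, and C2-C1 rises to a double bond. Now the varied group: on both sides it sits directly on C1, an atom whose bonds change, so it is next to C2 and C8. The dimethylcarbamoyl group is attached through its carbonyl carbon. The oxazol-2-yl group is attached through the ring carbon between its nitrogen and oxygen.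

One definition serves both members: right-hand side less left-hand side, taken between the reactant and the product, each at its lowest located minimum; the reaction energies compared are electronic ones, from the single level B3LYP-D3(BJ)/def2-SVP; reaction energies are ranked with their signs, the more negative being the lower, and not ranked at 1.0 kcal/mol or less apart; the structures of reactants and products were optimised once, in the gas phase, and both media use them.

The dimethylcarbamoyl member's reaction energy in the gas phase amounts to -8.3 kcal/mol, the oxazol-2-yl member's to -8.4 kcal/mol: a difference of 0.1 kcal/mol, too close to call.

In a conductor-like polarizable continuum model of acetonitrile the reaction energy of the dimethylcarbamoyl member is -7.7 kcal/mol and that of the oxazol-2-yl member -6.1 kcal/mol; the dimethylcarbamoyl member's reaction energy is the lower of the two, by 1.6 kcal/mol.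

Subtracting the dimethylcarbamoyl member's reaction energy from the oxazol-2-yl member's gives the energy of a formal exchange: the oxazol-2-yl member's reaction forwards, the dimethylcarbamoyl member's backwards.

Putting the conductor-like model of acetonitrile in place of the gas phase shifts the dimethylcarbamoyl member's reaction energy by +0.6 kcal/mol and the oxazol-2-yl member's by +2.3 kcal/mol; that takes the difference from -0.1 kcal/mol to +1.6 kcal/mol: a change of 1.7 kcal/mol.

In this class, where 275 pairs of 256 reactions are counted, signs aside, the median is 1.8 kcal/mol for a reaction energy's shift and 0.5 kcal/mol for a difference's change, and 1.0 kcal/mol bounds the change in eight pairs out of ten; a lower member is named in the gas phase in 198 pairs; in the conductor-like model of acetonitrile that member stays lower in 184, gives way in none, and the call is too close in 14; the pairs counted for the class include this pair.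

In the case of one more pair from this class, estimate the difference in the conductor-like model of acetonitrile by the one in the gas phase; eight times out of ten the two lie within 1.0 kcal/mol; the lower member stays the lower in 184 of 198 pairs that can be ranked; for a single reaction energy the median shift is 1.8 kcal/mol: at least twice a difference's 0.5 kcal/mol; the accuracy of the continuum model is not what these counts test.

This pair: a change of 1.7 kcal/mol in the difference, outside the 1.0 kcal/mol that covers eight pairs in ten; and a ranking is possible in the conductor-like model of acetonitrile (the dimethylcarbamoyl member lower) but not in the gas phase.

How often such an estimate holds was counted on some computed cases of the class; for further cases it may hold less often.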